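Which bonds are made and broken in `CCC/[C:2]([CH:6]=[O:7])=[C:4](\C)[CH3:9]>>CCC/[C:2](=[CH:6]/[OH:7])[C:4](C)=[CH2:9]`, and what is the reaction energy of this step?

The bond H9-O7 has to be made and the bond H9-C9 has to be broken. As drawn, from left to right, this step is a [1,5] sigmatropic shift of hydrogen from a methyl group, cis to the carbonyl group, to the oxygen of an enone or enal, giving a dienol.

The reactant is an enal, with the aldehyde carbon C6 bonded to C2 and a double bond between C2 and C4. C9 is a methyl carbon on C4, and O7 is the carbonyl oxygen on C6. C2 also bears a propyl chain, and C4 bears a second methyl group. The atoms C9, C4, C2, C6 and O7 form a chain of five atoms, with H9 on C9 at one end in the reactant and on O7 at the other end in the product. The product is a dienol, with a hydroxyl group at O7 and a methylene end at C9. C6-O7 drops to a single bond, and C4-C2 drops to a single bond. C9-C4 rises to a double bond, and C2-C6 rises to a double bond. Reactant and product are isomers, with one molecule on each side.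

In this class one molecule becomes another; each reaction energy is the difference between the reactant and the product, each at its lowest located minimum: what the product side has, less what the reactant side has; the level is B3LYP-D3(BJ)/def2-SVP in the gas phase, for geometries and harmonic frequencies too. A correction of +0.9 kcal/mol leads from this step's reaction energy of 9.3 kcal/mol in electronic energy to 10.2 kcal/mol with zero-point energy. Zero-point energy is what vibrations hold even at absolute zero; the number of molecules stays the same, so no free motion is traded for vibration: the correction comes from vibrations that have grown stiffer or softer. For the 14,077 computed steps of whatever class in which one molecule becomes another, the largest with 26 non-hydrogen atoms, 0.0 kcal/mol is the median correction, and from -0.9 kcal/mol to +1.8 kcal/mol lie four in five; a step of an unknown class can go by its electronic reaction energy alone, give or take 1.8 kcal/mol. Within the class, over 153 counted steps, the correction has its median at +0.8 kcal/mol; +0.5 kcal/mol to +1.0 kcal/mol holds four of five; this step's own correction lies inside that range. The finer rule puts the reaction energy with zero-point energy of a further step of the class at its electronic reaction energy plus 0.8 kcal/mol, margin 0.3 kcal/mol, that range's farthest reach from its median; both margins are on the correction between the two kinds of energy, neither on the level's own error. Here the rule by the count of molecules leaves 9.3 kcal/mol as it stands, and the calculation gives 10.2 kcal/mol: a gap of 0.9 kcal/mol, inside that rule's margin of 1.8 kcal/mol. With the class known, 9.3 kcal/mol plus 0.8 kcal/mol comes to 10.1 kcal/mol, which leaves 0.1 kcal/mol to the computed 10.2 kcal/mol, inside the class's margin of 0.3 kcal/mol; here the class's rule comes nearer.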